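`CCC(=O)/[CH:3]=[CH:6]/[O:1][CH2:8]/[CH:7]=[CH:4]\C`

Bonds to make and break: C3-C4 forms and O1-C8 breaks. That is the whole ledger of sigma bonds for `CCC(=O)/[CH:3]=[CH:6]/[O:1][CH2:8]/[CH:7]=[CH:4]\C>>CCC(=O)[C@@H:3]([C@H:4](C)[CH:7]=[CH2:8])[CH:6]=[O:1]`.

Reading the rest off the drawings. In the reactant `CCC(=O)/[CH:3]=[CH:6]/[O:1][CH2:8]/[CH:7]=[CH:4]\C`, O1 links the vinyl carbon C6 to the methylene C8. C6 is double-bonded to C3, and C3 carries the propanoyl group. On the allyl side, C8 is attached to C7, and C7 is double-bonded to C4, which bears a methyl group. In the product `CCC(=O)[C@@H:3]([C@H:4](C)[CH:7]=[CH2:8])[CH:6]=[O:1]`, C3-C6 drops to a single bond. C6-O1 rises to a double bond, which gives the aldehyde. C7-C4 drops to a single bond. C8-C7 rises to a double bond, which gives the terminal vinyl group. C3 and C4 both end up as stereocentres, joined directly to each other.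

Shape at the saddle point: the reacting atoms O1, C6, C3, C4, C7 and C8 form a ring of six atoms, in a boat arrangement, with the propanoyl carbonyl group s-trans to the reacting C3-C6 double bond. The saddle point and the minima on both sides were optimised at B3LYP-D3(BJ)/def2-SVP in the gas phase; all other levels are single points on those structures.

Convention for my notes: energies are given in electronic energy at B3LYP-D3(BJ)/def2-SVP in the gas phase, unless something else is named, and a barrier is counted from the reactant at its lowest located minimum.

Questions to keep open. How high is the barrier at the geometry's own level? What does each other level do to that number? What does each level give for the reaction energy?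

Shifts come next, one level after another, keeping each pair of basis sets side by side. Same name, other basis set: set against B3LYP-D3(BJ)/def2-SVP, B3LYP-D3(BJ)/def2-TZVP//B3LYP-D3(BJ)/def2-SVP lowers the barrier, counted from the reactant at its lowest located minimum, by 1.5 kcal/mol, both in electronic energy in the gas phase. Moving to the next family, set against B3LYP-D3(BJ)/def2-SVP, PBE0-D3(BJ)/def2-SVP//B3LYP-D3(BJ)/def2-SVP raises the barrier, counted from the reactant at its lowest located minimum, by 4.3 kcal/mol, both in electronic energy in the gas phase. With its second basis set, set against B3LYP-D3(BJ)/def2-SVP, PBE0-D3(BJ)/def2-TZVP//B3LYP-D3(BJ)/def2-SVP raises the barrier, counted from the reactant at its lowest located minimum, by 3.0 kcal/mol, both in electronic energy in the gas phase. For the third family, set against B3LYP-D3(BJ)/def2-SVP, ωB97X-D/6-311+G(d,p)//B3LYP-D3(BJ)/def2-SVP raises the barrier, counted from the reactant at its lowest located minimum, by 4.9 kcal/mol, both in electronic energy in the gas phase. And for the remaining level, set against B3LYP-D3(BJ)/def2-SVP, ωB97X-D/def2-TZVP//B3LYP-D3(BJ)/def2-SVP raises the barrier, counted from the reactant at its lowest located minimum, by 6.4 kcal/mol, both in electronic energy in the gas phase.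

Now the barriers themselves, same order: keeping the structures of the saddle point and of the minima on both sides as B3LYP-D3(BJ)/def2-SVP gave them, the barrier in electronic energy above the reactant at its lowest located minimum in the gas phase is 30.8 kcal/mol at B3LYP-D3(BJ)/def2-SVP, 29.2 kcal/mol at B3LYP-D3(BJ)/def2-TZVP, 35.1 kcal/mol at PBE0-D3(BJ)/def2-SVP, 33.7 kcal/mol at PBE0-D3(BJ)/def2-TZVP, 35.7 kcal/mol at ωB97X-D/6-311+G(d,p) and 37.2 kcal/mol at ωB97X-D/def2-TZVP.

Reaction energies, kept apart from the barriers. The starting level has a -9.2 kcal/mol reaction energy in electronic energy between the separate, relaxed molecules of the two sides at B3LYP-D3(BJ)/def2-SVP in the gas phase. Its partner comes out with a -9.4 kcal/mol reaction energy in electronic energy between the separate, relaxed molecules of the two sides at B3LYP-D3(BJ)/def2-TZVP//B3LYP-D3(BJ)/def2-SVP in the gas phase. Next in the notebook stands a -10.0 kcal/mol reaction energy in electronic energy between the separate, relaxed molecules of the two sides at PBE0-D3(BJ)/def2-SVP//B3LYP-D3(BJ)/def2-SVP in the gas phase. Beside it I note a -9.9 kcal/mol reaction energy in electronic energy between the separate, relaxed molecules of the two sides at PBE0-D3(BJ)/def2-TZVP//B3LYP-D3(BJ)/def2-SVP in the gas phase. The fifth entry is a -13.0 kcal/mol reaction energy in electronic energy between the separate, relaxed molecules of the two sides at ωB97X-D/6-311+G(d,p)//B3LYP-D3(BJ)/def2-SVP in the gas phase. The sixth entry is a -11.3 kcal/mol reaction energy in electronic energy between the separate, relaxed molecules of the two sides at ωB97X-D/def2-TZVP//B3LYP-D3(BJ)/def2-SVP in the gas phase.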